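For the step `CC(C)[C:1]1=[CH:6][C@H:8](C)[C:7](=[O:4])[CH2:5]1>>CC(C)[C:1](/[CH:6]=[CH:8]\C)=[CH2:5].[C-:7]#[O+:4]`, which bonds change, how high is the barrier, and where along the path does the transition state lie?

Start with what sits on the reacting atoms. C1 carries the isopropyl group and is joined by the ring double bond to C6, a ring carbon with one hydrogen. C6 is bonded to C8, a stereocentre that bears a methyl group and one hydrogen. C8 is bonded to the carbonyl carbon C7, whose oxygen is O4. C7 is bonded to C5, a methylene carbon, and C5 in turn is bonded to C1. The reactant is a five-membered ring ketone with one double bond in the ring.

As drawn, from left to right, this step is a cheletropic loss of carbon monoxide from a cyclic ketone to a diene.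

The drawn structures fix what must change. C8-C7 breaks and C5-C7 breaks, which frees C7 and O4 as carbon monoxide. C7-O4 goes from the double bond of the ketone to the triple bond of carbon monoxide. C8-C6 rises to a double bond, C1-C5 rises to a double bond, and C6-C1 drops to a single bond. The open-chain product `[CH2:5]=[C:1](/[CH:6]=[CH:8]\C)C(C)C` is a diene with the isopropyl group on C1, a methylene end at C5 and the methyl group on C8, and the other product is `[C-]#[O+]`.

From the structures alone one would expect a single transition state with both of these bonds stretched unequally. The forecaster reasoned that the methyl group on C8 would stabilise any radical or cationic character building up there. It reasoned that the double bond next to C8 would also let a stabilised allylic fragment form early. The forecaster concluded that C8-C7 should stretch ahead of C5-C7, with the bare methylene end at C5 lagging. The forecaster expected C5-C7 to finish its cleavage only beyond the saddle, so the path should run in two stages around the one transition state. The forecaster judged that the transition state should sit about midway along the path, with the ring opened and neither bond gone. The forecaster reasoned that the barrier would reflect the cost of two carbon-carbon bonds, only partly repaid by the tightening carbon-oxygen bond and the new conjugation.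

Now to the calculation. Barriers are counted from the minimum at the reactant end of the path; unless something else is named they are given in electronic energy, in the gas phase, at B3LYP-D3(BJ)/def2-SVP. Further, by bond order is meant the Wiberg bond order in the IAO basis. The two bonds to C7 are what to watch along the path. What do they look like near the start of the stretch in which they change? At 4% of the stretch of the path in which the bonds change the electronic energy at B3LYP-D3(BJ)/def2-SVP in the gas phase is 20.7 kcal/mol above the minimum at the reactant end of the path, with C8-C7 at 1.62 Å (bond order 0.89), C5-C7 at 1.64 Å (0.89).

Next comes the top of the climb. Where does the transition state lie? The transition state lies at 53% of the stretch of the path in which the bonds change. And what are the two bonds at that point? At 53% of the stretch of the path in which the bonds change the electronic energy at B3LYP-D3(BJ)/def2-SVP in the gas phase is 57.6 kcal/mol above the minimum at the reactant end of the path, with C8-C7 at 2.09 Å (bond order 0.41), C5-C7 at 2.17 Å (0.38). For the lengths at the saddle, the guess that C8-C7 would stretch ahead does not hold: C5-C7 is the longer bond.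

How high is that saddle? The calculation gives the step a barrier in electronic energy above the minimum at the reactant end of the path at B3LYP-D3(BJ)/def2-SVP in the gas phase that comes to 57.6 kcal/mol. Beside it stands a barrier in electronic energy above the minimum at the reactant end of the path at ωB97M-V/def2-TZVP//B3LYP-D3(BJ)/def2-SVP in the gas phase that comes to 60.9 kcal/mol. The blind forecast of 47.0 kcal/mol for the barrier in electronic energy above the minimum at the reactant end of the path at B3LYP-D3(BJ)/def2-SVP in the gas phase was 10.6 kcal/mol too low. On the place of the saddle, the blind forecast that the transition state would be central holds: judged by how far the bond changes have come, the transition state is central.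

Do the two carbon-carbon bonds change together or one after the other? The place to read is the midpoint of each bond's change. C8-C7 reaches half of its change at 48% of the stretch of the path in which the bonds change, and C5-C7 reaches half of its change at 46% of that stretch. As to the sequence, the blind forecast that C8-C7 would change before C5-C7 along the path stays open: the calculation does not settle it. The forecast that the path would run in two stages does not hold: the path has a single stage.

Beyond the saddle, the same two bonds remain the ones to look at. Close to the far end of the stretch, what is left of them? At 98% of the stretch of the path in which the bonds change the electronic energy at B3LYP-D3(BJ)/def2-SVP in the gas phase is 40.2 kcal/mol above the minimum at the reactant end of the path, with C8-C7 at 2.60 Å (bond order 0.06), C5-C7 at 2.66 Å (0.06). At 98% of that stretch the path is not yet at its end: the energy there lies 10.8 kcal/mol above the minimum at the product end of the path. For the whole step there is a 29.4 kcal/mol reaction energy in electronic energy between the minima at the two ends of the path at B3LYP-D3(BJ)/def2-SVP in the gas phase.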